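Here is the step: `O=CC[C:9](CC=O)=[O+:8][O-:4].C[OH:3]>>C[O:3][C:9](CC=O)(CC=O)[O:8][OH:4]`. What sits on and next to the reacting atoms? C9 bears two identical arms, each a methylene group joined to an aldehyde group, and O3 bears a methyl group.

The step drawn here, read from left to right, is an addition of the O-H bond of a single water or alcohol molecule across a carbonyl oxide, computed in the gas phase.

Take the left side. One molecule is the carbonyl oxide: C9 is double-bonded to O8, O8 carries a formal positive charge, and O4, bonded to O8 alone, carries a formal negative charge. The other molecule is methanol, with H3 on O3.

And the right side? You see one molecule, in which C9 holds O3 as a methoxy oxygen and O8 as the inner oxygen of a hydroperoxy group, with the former H3 now on O4.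

Which bonds are new? C9-O3 forms, joining the methanol oxygen to the carbonyl oxide carbon, and O4-H3 forms at the end of the oxygen chain. Which bond is gone? O3-H3 breaks, so H3 has changed partners. In the same step, C9-O8 drops to a single bond.

What does that do to the drawing at the reacting atoms? C9 has three bonded neighbours on the left and four on the right, and the formal charges on O8 and O4 are absent from the product.

Each reaction energy is the difference between the separate, relaxed molecules of the two sides: what the product side has, less what the reactant side has; geometries, harmonic frequencies and energies are all computed at B3LYP-D3(BJ)/def2-SVP in the gas phase; the class is one in which two molecules become one; each species counts as an ideal gas at 1 atm, 298.15 K. For this step the calculation gives a reaction energy of -45.5 kcal/mol in electronic energy and of -28.9 kcal/mol in free energy: its correction is +16.6 kcal/mol. +13.7 kcal/mol is the entropy term by itself: two freely moving molecules have become one, which trades translation and rotation for vibration; zero-point energy and thermal enthalpy make up the other +2.9 kcal/mol of the correction. Class aside, over 22,021 computed steps in which two molecules become one, none larger than 28 non-hydrogen atoms, the corrections have their median at +18.1 kcal/mol; +16.1 kcal/mol to +19.7 kcal/mol holds four in five; without a class to go by, the estimate is the electronic reaction energy plus 18.1 kcal/mol, give or take 2.0 kcal/mol. That margin comes from the classes counted, most of them cycloadditions, and does not hold for every class: many steps that join two molecules add only about 15 kcal/mol. Among 95 counted steps of this class the median correction is +15.4 kcal/mol; +13.6 kcal/mol to +16.6 kcal/mol holds four in five; this step lies at the upper end of that range. With the class known, add 15.4 kcal/mol to a further step's electronic reaction energy to get the one in free energy, with a margin of 1.8 kcal/mol, that range's farthest reach from its median; both margins are on the correction between the two kinds of energy, neither on the level's own error. For this step the count of molecules alone leads to -27.4 kcal/mol, the calculation to -28.9 kcal/mol: a gap of 1.5 kcal/mol, inside the count's margin of 2.0 kcal/mol. Worked with the class's median, -45.5 kcal/mol plus 15.4 kcal/mol comes to -30.1 kcal/mol, 1.2 kcal/mol from the computed -28.9 kcal/mol, inside the class's margin of 1.8 kcal/mol; on this step the class's rule is the closer of the two.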